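`C[CH:2]([CH3:9])[O:1][C:6](C(F)(F)F)=[O:4]>>C[CH:2]=[CH2:9].FC(F)(F)[C:6](=[O:1])[OH:4]`

`COC(=O)[C@@H:2]([CH3:9])[O:1][C:6](C(F)(F)F)=[O:4]>>COC(=O)[CH:2]=[CH2:9].FC(F)(F)[C:6](=[O:1])[OH:4]`

One class holds both reactions shown: taken from left to right as drawn, either one is an ester pyrolysis (syn elimination of an acid from a carboxylic or carbonic ester).

One thing separates the two structures: on C2, the isopropyl member has a methyl group where the 1-(methoxycarbonyl)ethyl member has a methoxycarbonyl group, a methyl ester joined to C2 through its carbonyl carbon. The left-hand side of the isopropyl member is one molecule, isopropyl trifluoroacetate, and its right-hand side is two molecules, propene and trifluoroacetic acid. The left-hand side of the 1-(methoxycarbonyl)ethyl member is also one molecule, here with two ester groups, and its right-hand side is methyl acrylate and trifluoroacetic acid. The bond changes are the same for both members. The right-hand side has a new bond, H9-O4. Two bonds of the left-hand side are gone: H9-C9 breaks and C2-O1 breaks. Between the remaining atoms, C9-C2 rises to a double bond, O1-C6 rises to a double bond, and C6-O4 drops to a single bond. The changed group sits directly on C2, an atom whose bonds change, on both sides: on the left-hand side C2 also holds O1 and C9, and on the right-hand side C2 is one end of the double bond to C9.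

Both reaction energies are defined alike: the difference between the separate, relaxed molecules of the two sides, with the left-hand side subtracted; lower means further towards the negative; at 1.0 kcal/mol or less apart, two reaction energies are too close to call; the reaction energies compared are electronic ones, for the gas phase; the structures of reactants and products were optimised once, at B3LYP-D3(BJ)/def2-SVP, and both levels use them.

Taken at B3LYP-D3(BJ)/def2-SVP, the reaction energy is 24.7 kcal/mol in the isopropyl member's case and 20.0 kcal/mol in the 1-(methoxycarbonyl)ethyl member's; the 1-(methoxycarbonyl)ethyl member's reaction energy is the lower of the two, by 4.7 kcal/mol.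

The isopropyl member has a reaction energy of 22.7 kcal/mol at ωB97M-V/def2-TZVP, the 1-(methoxycarbonyl)ethyl member one of 18.3 kcal/mol: the 1-(methoxycarbonyl)ethyl member is lower in reaction energy by 4.4 kcal/mol.

Run the 1-(methoxycarbonyl)ethyl member's reaction forwards and the isopropyl member's backwards, on paper: the energy of that exchange is the 1-(methoxycarbonyl)ethyl member's reaction energy less the isopropyl member's.

From B3LYP-D3(BJ)/def2-SVP to ωB97M-V/def2-TZVP, -2.0 kcal/mol is the shift of the isopropyl member's reaction energy and -1.7 kcal/mol that of the 1-(methoxycarbonyl)ethyl member's; the difference reads -4.7 kcal/mol at B3LYP-D3(BJ)/def2-SVP and -4.4 kcal/mol at ωB97M-V/def2-TZVP and so changes by 0.3 kcal/mol.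

The count for this class covers 153 pairs built from 163 reactions: this change of level shifts a reaction energy by 1.4 kcal/mol and the difference within a pair by 0.6 kcal/mol, median sizes; in eight pairs out of ten the difference changes by at most 1.7 kcal/mol; a lower member can be named at B3LYP-D3(BJ)/def2-SVP in 86 pairs: at ωB97M-V/def2-TZVP the same member is lower in 67, the other in none, and the call is too close in 19; that count includes this pair.

If a further pair from the class is to be judged, the difference at B3LYP-D3(BJ)/def2-SVP serves as the estimate at ωB97M-V/def2-TZVP, to within 1.7 kcal/mol eight times out of ten; of the 86 ranked pairs the ranking survives in 67; the 0.6 kcal/mol of a difference compares with 1.4 kcal/mol for a reaction energy on its own: at least double; whether either level is right in itself, these counts do not say.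

For this pair the rule is off by 0.3 kcal/mol, a miss within the 1.7 kcal/mol that covers eight pairs in ten; and the 1-(methoxycarbonyl)ethyl member keeps the lower reaction energy from B3LYP-D3(BJ)/def2-SVP to ωB97M-V/def2-TZVP.

How often such an estimate holds was counted on some computed cases of the class; for further cases it may hold less often.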